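Which bonds have to be made and broken in `C/[N+:9]([CH2-:5])=[CH:2]/[C:7](C)=[O:1].CO[C:3]#[C:8]C>>CO[C:3]1=[C:8](C)[CH2:5][N:9](C)[C@@H:2]1[C:7](C)=[O:1]`?

As drawn, from left to right, this step is a 1,3-dipolar cycloaddition of an azomethine ylide to an alkyne.

Two bonds form, C2-C3 and C5-C8, and no bond breaks outright. The triple bond C3-C8 of the alkyne becomes a double bond.

What does each molecule bring to these bonds? In the ylide, C5 is a methylene end with a formal negative charge. It is bonded to N9, which carries the formal positive charge and a methyl group. N9 is double-bonded to C2, a carbon with one hydrogen and an acetyl group, whose carbonyl carbon is C7 and whose oxygen is O1. In the alkyne, C3 bears a methoxy group and C8 bears a methyl group. C2 therefore joins the methoxy-bearing carbon, and C5 joins the methyl-bearing one.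

What is new in the product? It holds a five-membered ring of C2, C3, C8, C5 and N9, and it has no formal charges. C2 is now a stereocentre, and N9 is a neutral ring nitrogen singly bonded to both C2 and C5.

The geometries come from B3LYP-D3(BJ)/def2-SVP; the barriers, electronic energies in the gas phase, count from the separated molecules.

This step's barrier is 7.9 kcal/mol at M06-2X/def2-TZVP and 6.8 kcal/mol at ωB97M-V/def2-TZVP: it moves by -1.1 kcal/mol. The median move among 209 steps of its class computed alike is -0.7 kcal/mol; the middle eight tenths reach from -1.1 kcal/mol to -0.4 kcal/mol: this step lies at the lower edge of that span. For a next step of this class computed alike, add the class's median to its barrier at M06-2X/def2-TZVP and allow 0.4 kcal/mol either way for the barrier at ωB97M-V/def2-TZVP: no fewer than eight of ten counted steps lay within the allowance. For this step the sum of 7.9 kcal/mol and the median is 7.2 kcal/mol; the barrier at ωB97M-V/def2-TZVP is 6.8 kcal/mol, 0.4 kcal/mol away, within the allowance; without the median the distance is 1.1 kcal/mol. None of the 209 steps counted is this step.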